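The ring in which the bonds change has six atoms at the saddle point of `C/[CH:3]=[CH:7]/[CH:5]=[CH2:2].COC[C:1](C)=[S:6]>>COC[C@@:1]1(C)[CH2:2][CH:5]=[CH:7][C@@H:3](C)[S:6]1`: C2, C5, C7, C3, S6 and C1, taken around the ring. The step drawn here, read from left to right, is a hetero-Diels-Alder reaction of a diene with a thiocarbonyl compound. In the diene `[CH2:2]=[CH:5]/[CH:7]=[CH:3]/C`, C2 is the methylene end and C3 is the carbon that bears a methyl group. In `COC[C:1](C)=[S:6]`, C1 bears a methyl group and the methoxymethyl group and is double-bonded to S6. Two bonds form, C2-C1 and C3-S6. C1-S6, C2-C5 and C7-C3 each drop to a single bond, and C5-C7 rises to a double bond in the ring of `COC[C@@]1(C)CC=C[C@@H](C)S1`. The saddle point is endo, with methoxymethyl as the reference group.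

The saddle point and the minima on both sides were optimised at B3LYP-D3(BJ)/def2-SVP, and every other level named below is a single point on those same structures. Three questions are open. How high is the barrier at the level of the optimisation? How far does the number differ at each other level, and in which direction? What reaction energy belongs to each level? What follows is electronic energy at B3LYP-D3(BJ)/def2-SVP in the gas phase, with each barrier counted from the separated molecules, wherever nothing else is named.

The shifts come before the barriers themselves, taken one functional after another. Start with a level that shares the basis set of the optimisation: going from B3LYP-D3(BJ)/def2-SVP to B3LYP/def2-SVP//B3LYP-D3(BJ)/def2-SVP, in electronic energy in the gas phase, raises the barrier, counted from the separated molecules, by 11.2 kcal/mol. Next comes a change of both functional and basis set: going from B3LYP-D3(BJ)/def2-SVP to PBE0-D3(BJ)/def2-TZVP//B3LYP-D3(BJ)/def2-SVP, in electronic energy in the gas phase, raises the barrier, counted from the separated molecules, by 2.0 kcal/mol. The third single point changes the functional again and keeps the basis set of the second: going from B3LYP-D3(BJ)/def2-SVP to ωB97M-V/def2-TZVP//B3LYP-D3(BJ)/def2-SVP, in electronic energy in the gas phase, raises the barrier, counted from the separated molecules, by 6.5 kcal/mol. The series closes with another functional and a basis set of its own: going from B3LYP-D3(BJ)/def2-SVP to ωB97X-D/6-311+G(d,p)//B3LYP-D3(BJ)/def2-SVP, in electronic energy in the gas phase, raises the barrier, counted from the separated molecules, by 7.1 kcal/mol.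

Now the barriers themselves, in the same sequence, with one added level. The sequence opens with a barrier of 3.9 kcal/mol at B3LYP-D3(BJ)/def2-SVP in the gas phase, in electronic energy, above the separated molecules. For the first single point, the calculation arrives at a barrier of 15.1 kcal/mol at B3LYP/def2-SVP//B3LYP-D3(BJ)/def2-SVP in the gas phase, in electronic energy, above the separated molecules. One functional appears here with two basis sets. Its first entry is a barrier of 2.8 kcal/mol at PBE0-D3(BJ)/def2-SVP//B3LYP-D3(BJ)/def2-SVP in the gas phase, in electronic energy, above the separated molecules. Its second is a barrier of 5.9 kcal/mol at PBE0-D3(BJ)/def2-TZVP//B3LYP-D3(BJ)/def2-SVP in the gas phase, in electronic energy, above the separated molecules. The next level has a barrier of 10.4 kcal/mol at ωB97M-V/def2-TZVP//B3LYP-D3(BJ)/def2-SVP in the gas phase, in electronic energy, above the separated molecules. The sequence ends with a barrier of 11.0 kcal/mol at ωB97X-D/6-311+G(d,p)//B3LYP-D3(BJ)/def2-SVP in the gas phase, in electronic energy, above the separated molecules.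

Now the reaction energies, level by level in the same sequence. The optimisation level comes with a -37.8 kcal/mol reaction energy at B3LYP-D3(BJ)/def2-SVP in the gas phase, in electronic energy, between the separate, relaxed molecules of the two sides, and the first single point with a -26.7 kcal/mol reaction energy at B3LYP/def2-SVP//B3LYP-D3(BJ)/def2-SVP in the gas phase, in electronic energy, between the separate, relaxed molecules of the two sides. The functional with two basis sets has a -46.7 kcal/mol reaction energy at PBE0-D3(BJ)/def2-SVP//B3LYP-D3(BJ)/def2-SVP in the gas phase, in electronic energy, between the separate, relaxed molecules of the two sides, and then a -42.0 kcal/mol reaction energy at PBE0-D3(BJ)/def2-TZVP//B3LYP-D3(BJ)/def2-SVP in the gas phase, in electronic energy, between the separate, relaxed molecules of the two sides. The remaining two entries are a -40.1 kcal/mol reaction energy at ωB97M-V/def2-TZVP//B3LYP-D3(BJ)/def2-SVP in the gas phase, in electronic energy, between the separate, relaxed molecules of the two sides and a -38.9 kcal/mol reaction energy at ωB97X-D/6-311+G(d,p)//B3LYP-D3(BJ)/def2-SVP in the gas phase, in electronic energy, between the separate, relaxed molecules of the two sides.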